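The question is which bonds change when the two molecules below react, and how high the barrier of this step stands. In `CC(=O)/[CH:3]=[N+:6](/C)[O-:7]`, C3 carries the acetyl group and one hydrogen and is double-bonded to N6. N6 carries the methyl group and a formal positive charge, and O7, the oxygen on N6, carries a formal negative charge. This molecule is a nitrone, and C3, N6 and O7 make up a chain of three atoms whose ends are C3 and O7. In `FC(F)(F)[CH:4]=[CH2:2]`, C4 carries the trifluoromethyl group and one hydrogen, and C2 is the methylene end of the double bond. The product as drawn is `CC(=O)[C@@H:3]1[N:6](C)[O:7][C@@H:4](C(F)(F)F)[CH2:2]1`. Going round its ring one meets C3, N6, O7, C4 and C2, and C2 is joined back to C3: a ring of five atoms. The acetyl group stays on C3, the methyl group stays on N6, and the trifluoromethyl group stays on C4. C3 now has four single bonds, to the acetyl carbon, N6, C2 and hydrogen. C4 has four single bonds as well, to the trifluoromethyl carbon, O7, C2 and hydrogen. The formal charges on N6 and O7 are absent from the drawn product. Each end of the three-atom chain has thus taken one carbon of the double bond: C3 is joined to the methylene end C2, and O7 is joined to C4, the carbon with the trifluoromethyl group. Two bonds form in this step, C3-C2 and O7-C4. C3-N6 drops to a single bond, and C2-C4 drops to a single bond. The saddle point of the step is endo, with the acetyl carbonyl group s-trans to the reacting C3-N6 double bond, and at this point the reacting atoms form a ring of five atoms. Each number in a solvent rests on single points at the gas-phase geometries, in electronic energy at B3LYP-D3(BJ)/def2-SVP, and is set against the gas phase; the barrier is counted from the complex of the two partners; up to 0.5 kcal/mol counts as about the same. The calculation gives this step a barrier of 13.8 kcal/mol in the gas phase. Acetonitrile raises the barrier by 1.0 kcal/mol in the conductor-like model and raises it by 0.6 kcal/mol in SMD. Toluene raises the barrier by 0.5 kcal/mol in the conductor-like model and raises it by 0.5 kcal/mol in SMD: both count as about the same as in the gas phase. Acetonitrile and toluene leave the barrier about where the other does, 0.5 kcal/mol apart, both in the conductor-like model. The charges are IAO charges. The labelled atoms are C3, N6 and O7 of the nitrone and C4 and C2 of the alkene as drawn; at them C3-C2 and O7-C4 form, and C3-N6 and C2-C4 drop to a single bond. The labelled atoms bear 0.27 e less charge, whatever its sign, at the transition state than at the reactant end of the path. In every 100 steps computed alike whose labelled atoms bear over 0.10 e less charge, signs aside, at the transition state, acetonitrile in the conductor-like model lowers the barrier in 31, raises it in 33 and leaves it about the same in 36: this step belongs to the 33 with the higher barrier; in SMD acetonitrile raises this step's barrier.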